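`CC[C:4]([CH:3]=[CH2:8])=[CH2:5].O=C[C:9](Cl)=[CH2:6]`

Ring of six atoms, for my own notes: C5, C4, C3, C8, C6, C9, read around in that order. Four of them come from the diene `CC[C:4]([CH:3]=[CH2:8])=[CH2:5]` and two from the alkene `O=C[C:9](Cl)=[CH2:6]`.

The diene is a four-carbon chain with its double bonds at C4-C5 and C8-C3, linked through the single bond C3-C4. C5 and C8 are its two methylene ends, with nothing but hydrogens on them. C3 is an inner carbon with one hydrogen. C4, the other inner carbon, carries the ethyl group.

The alkene is a three-carbon aldehyde with its double bond at C6-C9. C6 is a methylene end. C9 carries the chlorine and the formyl group, both on the same carbon.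

Now the reaction itself: C8-C6 forms, C5-C9 forms, C3-C4 rises to a double bond, C8-C3 drops to a single bond, C4-C5 drops to a single bond, and C6-C9 drops to a single bond. The path taken here is the endo one, from the s-cis diene. The aldehyde's carbon-oxygen double bond stays as drawn.

The product is `CC[C:4]1=[CH:3][CH2:8][CH2:6][C@@:9](Cl)(C=O)[CH2:5]1`, a cyclohexene. Its ring alkene lies between C3 and C4, with the ethyl group still on C4 and one hydrogen on C3. C8 and C6 are now neighbouring ring methylenes. C5 is the ring methylene between C4 and C9, so one ring atom separates the ethyl-bearing carbon from C9. C9 is a ring carbon holding the chlorine and the formyl group, with C5 and C6 as its ring neighbours: four different substituents, drawn as one enantiomer at that centre.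

A card of this reaction's class is counted over 43 reactions that we have computed ourselves, each with a path that joins its two ends; each is, as drawn, a Diels-Alder reaction; all of them are computed here along the path that puts the dienophile's carbonyl, cyano or nitro group endo (under the diene, towards its two inner carbons) and places the carbon that bears it 1,3 to the diene's substituted carbon on the new ring, and pair a 2-substituted open-chain diene with a 1,1-disubstituted alkene. At ωB97M-V/def2-TZVP//B3LYP-D3(BJ)/def2-SVP in the gas phase, all energies are electronic; a barrier counts from the separated molecules. On the card the middle eight tenths of the barriers run from 14.4 kcal/mol to 19.2 kcal/mol, around a median of 16.9 kcal/mol. With each member left out in turn, the median of the others misses its barrier by 1.6 kcal/mol on the mean and comes within two kcal/mol for 63% of them. Made without this reaction, the estimate is 17.0 kcal/mol. Its calculated barrier is 14.7 kcal/mol. Among the card's barriers this one lies inside the span that holds eight of ten. At 2.3 kcal/mol too high, the estimate's miss is larger than the card's mean error of 1.6 kcal/mol. At the saddle point, for C8-C6 eight of ten of the card's reactions have 1.98 Å to 2.11 Å, the card estimates 2.04 Å, and the calculation gives 2.00 Å; for C5-C9 eight of ten of the card's reactions have 2.44 Å to 2.68 Å, the card estimates 2.54 Å, and the calculation gives 2.67 Å. As judged by how far its bonds have changed, the saddle point is early.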